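We start with what is drawn on the board: `[CH2:2]=[N+:4]=[N-:3].CCC[C:8]1=[CH:6]CCC1>>CCC[C@:8]12CCC[C@H:6]1[CH2:2][N:4]=[N:3]2`. On the left, C2 is a methylene end bonded to the central nitrogen N4, which carries the positive formal charge, and the terminal nitrogen N3 carries the negative one. The other molecule has a ring of five carbons with one double bond, C6-C8. C8 bears the propyl chain and C6 bears one hydrogen, and each of them has a ring methylene next to it. On the right, C2 is bonded to C6 and N3 is bonded to C8, so the propyl chain stands on the carbon that carries the new bond to nitrogen. Two bonds form, C2-C6 and N3-C8. C2-N4 drops to a single bond, and C6-C8 drops to a single bond. C6 keeps its hydrogen, and the methylene end keeps both of its own.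

As drawn, from left to right, this step is a 1,3-dipolar cycloaddition of a diazo compound to an alkene.

At the saddle point the reacting atoms form a ring of five atoms. That saddle point and the minima on both sides stand as optimised at B3LYP-D3(BJ)/def2-SVP, and each other level we write up today is a single point on those geometries. What does each of those levels do to the barrier of this one saddle point? In which direction, and by how many kilocalories? And what becomes of the reaction energy? Here the level is B3LYP-D3(BJ)/def2-SVP in the gas phase, energies are told in electronic energy and a barrier is measured from the separated molecules, save where something else is named.

We go through the names one at a time. We start with the name that keeps the basis set: set against B3LYP-D3(BJ)/def2-SVP, B3LYP/def2-SVP//B3LYP-D3(BJ)/def2-SVP raises the barrier, counted from the separated molecules, by 7.1 kcal/mol; both barriers are in electronic energy in the gas phase. Next on the board stands another basis set: set against B3LYP-D3(BJ)/def2-SVP, B3LYP/6-31G(d)//B3LYP-D3(BJ)/def2-SVP raises the barrier, counted from the separated molecules, by 5.7 kcal/mol (this shift includes the effect of dropping the dispersion correction); both barriers are in electronic energy in the gas phase. The remaining name has a different functional on the basis set of the geometry's level: set against B3LYP-D3(BJ)/def2-SVP, PBE0-D3(BJ)/def2-SVP//B3LYP-D3(BJ)/def2-SVP moves the barrier, counted from the separated molecules, by 0.4 kcal/mol: the two values count as about the same; both barriers are in electronic energy in the gas phase.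

Now we write up the barriers themselves, in the same order. The calculation gives a 13.8 kcal/mol barrier above the separated molecules, in electronic energy at B3LYP-D3(BJ)/def2-SVP in the gas phase as our reference. Beside it we write a 20.9 kcal/mol barrier above the separated molecules, in electronic energy at B3LYP/def2-SVP//B3LYP-D3(BJ)/def2-SVP in the gas phase. Under that goes a 19.5 kcal/mol barrier above the separated molecules, in electronic energy at B3LYP/6-31G(d)//B3LYP-D3(BJ)/def2-SVP in the gas phase. The remaining entry is a 13.4 kcal/mol barrier above the separated molecules, in electronic energy at PBE0-D3(BJ)/def2-SVP//B3LYP-D3(BJ)/def2-SVP in the gas phase.

What about the two sides of the arrow, each molecule relaxed on its own? Our reference entry here is a -36.2 kcal/mol reaction energy between the separate, relaxed molecules of the two sides, in electronic energy at B3LYP-D3(BJ)/def2-SVP in the gas phase. Next to it we put a -28.9 kcal/mol reaction energy between the separate, relaxed molecules of the two sides, in electronic energy at B3LYP/def2-SVP//B3LYP-D3(BJ)/def2-SVP in the gas phase. Then comes a -32.6 kcal/mol reaction energy between the separate, relaxed molecules of the two sides, in electronic energy at B3LYP/6-31G(d)//B3LYP-D3(BJ)/def2-SVP in the gas phase. The column closes with a -44.1 kcal/mol reaction energy between the separate, relaxed molecules of the two sides, in electronic energy at PBE0-D3(BJ)/def2-SVP//B3LYP-D3(BJ)/def2-SVP in the gas phase.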